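`C[C:3](C)=[CH:9][N+](=O)[O-].CC(C)[C:4](=[O:10])[O:6][OH:5]>>C[C:3]1(C)[C@@H:9]([N+](=O)[O-])[O:5]1.CC(C)[C:4]([OH:10])=[O:6]`

`C[C:3](C)=[CH:9][N+](=O)[O-].Clc1ccc([C:4](=[O:10])[O:6][OH:5])cc1>>C[C:3]1(C)[C@H:9]([N+](=O)[O-])[O:5]1.Clc1ccc([C:4]([OH:10])=[O:6])cc1`

The pair shown is made of two reactions of a single class: from left to right as drawn, an epoxidation of an alkene by a peracid (the Prilezhaev reaction) each time.

One group differs between the two structures: C4 bears an isopropyl group in the isopropyl member and a 4-chlorophenyl group in the 4-chlorophenyl member. On the left-hand side of each reaction stand two molecules. One is a nitroalkene with the double bond C3-C9, two methyl groups on C3, and a hydrogen and the nitro group on C9. The other is a peracid: C4 carries a double bond to O10 and a single bond to O6, O6 is bonded to O5, and O5 carries H5. The right-hand side of each reaction also holds two molecules: an epoxide, whose three-membered ring is made of C3, C9 and O5, and a carboxylic acid, with the former H5 on O10. In both members the right-hand side has three bonds that the left-hand side has not: C3-O5, C9-O5 and H5-O10. Two bonds are gone: O5-H5 and O5-O6. C3-C9 drops to a single bond, C4-O10 drops to a single bond, and O6-C4 rises to a double bond. The changed group sits directly on C4, an atom whose bonds change, on both sides of the reaction. In the isopropyl member C4 is bonded to the central carbon of the group; in the 4-chlorophenyl member it is bonded to a ring carbon, and the chlorine stands on the ring carbon opposite that one.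

One definition serves both members: right-hand side less left-hand side, taken between the separate, relaxed molecules of the two sides; lower means further towards the negative; at 1.0 kcal/mol or less apart, two reaction energies are too close to call; the reaction energies compared are electronic ones, for the gas phase; the four numbers rest on the structures optimised at B3LYP-D3(BJ)/def2-SVP. Taken at B3LYP-D3(BJ)/def2-SVP, the reaction energy is -49.0 kcal/mol in the isopropyl member's case and -50.1 kcal/mol in the 4-chlorophenyl member's: a difference of 1.1 kcal/mol, and the 4-chlorophenyl member lies lower. For the reaction energy at ωB97M-V/def2-TZVP the calculation returns -51.3 kcal/mol for the isopropyl member and -52.6 kcal/mol for the 4-chlorophenyl member: a difference of 1.3 kcal/mol, and the 4-chlorophenyl member lies lower. The difference, the 4-chlorophenyl member's reaction energy less the isopropyl member's, is itself a reaction energy: that of a formal exchange, the 4-chlorophenyl member's reaction run forwards and the isopropyl member's run backwards. Putting ωB97M-V/def2-TZVP in place of B3LYP-D3(BJ)/def2-SVP shifts the isopropyl member's reaction energy by -2.3 kcal/mol and the 4-chlorophenyl member's by -2.5 kcal/mol; with its sign, the difference is -1.1 kcal/mol before and -1.3 kcal/mol after the change, 0.2 kcal/mol apart. Within the class (570 counted pairs from 412 reactions), a reaction energy shifts by 1.8 kcal/mol in the median, a difference by 0.2 kcal/mol (sizes only); eight in ten differences change by 0.5 kcal/mol at most; for the 314 pairs that can be ranked at B3LYP-D3(BJ)/def2-SVP, the ranking at ωB97M-V/def2-TZVP is the same in 289, reversed in none and too close to call in 25; this pair is part of that count. Looking ahead to the next pair of this class, the difference at ωB97M-V/def2-TZVP can be put equal to the one at B3LYP-D3(BJ)/def2-SVP, a rule that is off by 0.5 kcal/mol or less eight times out of ten; the ranking is kept in 289 of 314 ranked pairs; for a single reaction energy the median shift is 1.8 kcal/mol, two times the difference's 0.2 kcal/mol or more; the accuracy of either level is not what these counts test. This pair's own difference changes by 0.2 kcal/mol between the two settings, within the rule's 0.5 kcal/mol; and the 4-chlorophenyl member keeps the lower reaction energy from B3LYP-D3(BJ)/def2-SVP to ωB97M-V/def2-TZVP.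

How often such an estimate holds was counted on some computed cases of the class; for further cases it may hold less often.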